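What sits on the reacting atoms, before any energy is asked about? In `CC(=O)[N-:1][N+:9](C)=[CH2:7].Fc1ccc([C:8]#[CH:2])cc1>>CC(=O)[N:1]1[N:9](C)[CH2:7][C:8](c2ccc(F)cc2)=[CH:2]1` an acetyl group stands on N1, a methyl group stands on N9, and C7 is a bare methylene end. On the other partner, C8 carries the para-fluorophenyl ring and C2 carries one hydrogen.

The step drawn here, read from left to right, is a 1,3-dipolar cycloaddition of an azomethine imine to an alkyne.

What must change can be read from the drawing: C7-C8 forms, N1-C2 forms, C7-N9 drops to a single bond, and C8-C2 drops to a double bond. The product holds a five-membered ring.

What could be said about the climb from structures alone? The forecaster reasoned that the acetyl group would draw the negative charge into its carbonyl. It reasoned that this would make the dipole less reactive and raise the barrier somewhat. It thought the para-fluorophenyl group would activate the alkyne only weakly. The forecaster judged that the small ends at C7 and C2 would add no burden to the transition state. And the overall energy? The forecaster argued that trading two pi bonds for two new sigma bonds should be downhill. It also expected the loss of the dipole's acyl stabilization to give some of that back.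

What has to be settled before any of this can be tested? A barrier needs a convention. Energies are given in electronic energy at ωB97M-V/def2-TZVP//B3LYP-D3(BJ)/def2-SVP in the gas phase, unless something else is named, and a barrier is counted from the separated molecules.

How high, then, is the saddle point? The calculation finds a barrier of 13.6 kcal/mol in electronic energy above the separated molecules at ωB97M-V/def2-TZVP//B3LYP-D3(BJ)/def2-SVP in the gas phase. The blind forecast of 12.0 kcal/mol for the barrier in electronic energy above the separated molecules at ωB97M-V/def2-TZVP//B3LYP-D3(BJ)/def2-SVP in the gas phase came out 1.6 kcal/mol too low, which counts as a hit.

Is that the only number for this saddle point? The same structure carries others. Zero-point energy comes first, with a barrier of 14.4 kcal/mol in electronic energy with zero-point energy above the separated molecules at ωB97M-V/def2-TZVP//B3LYP-D3(BJ)/def2-SVP in the gas phase. Enthalpy comes next, with a barrier of 14.2 kcal/mol in enthalpy above the separated molecules at ωB97M-V/def2-TZVP//B3LYP-D3(BJ)/def2-SVP in the gas phase.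

The free energy of activation is the free-energy difference between the saddle point and the separated molecules, the quantity on which a rate constant depends.

What does the harmonic treatment give? It delivers a barrier of 26.1 kcal/mol in free energy (harmonic, 1 atm) above the separated molecules at ωB97M-V/def2-TZVP//B3LYP-D3(BJ)/def2-SVP in the gas phase. Does the handling of the low modes matter? Treated after Grimme, they deliver a barrier of 27.4 kcal/mol in free energy (low modes after Grimme, 1 atm) above the separated molecules at ωB97M-V/def2-TZVP//B3LYP-D3(BJ)/def2-SVP in the gas phase. And the standard state? The harmonic figure becomes a barrier of 24.2 kcal/mol in free energy (harmonic, 1 M) above the separated molecules at ωB97M-V/def2-TZVP//B3LYP-D3(BJ)/def2-SVP in the gas phase. The Grimme figure becomes a barrier of 25.5 kcal/mol in free energy (low modes after Grimme, 1 M) above the separated molecules at ωB97M-V/def2-TZVP//B3LYP-D3(BJ)/def2-SVP in the gas phase.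

Where does the step lead? The path yields a reaction energy in electronic energy between the minima at the two ends of the path at ωB97M-V/def2-TZVP//B3LYP-D3(BJ)/def2-SVP in the gas phase that comes to -60.2 kcal/mol. The same minima show a reaction energy in electronic energy between the minima at the two ends of the path at B3LYP-D3(BJ)/def2-SVP in the gas phase that comes to -61.3 kcal/mol. The separated molecules show a reaction energy in electronic energy between the separate, relaxed molecules of the two sides at ωB97M-V/def2-TZVP//B3LYP-D3(BJ)/def2-SVP in the gas phase that comes to -63.6 kcal/mol. The blind forecast of -52.0 kcal/mol for the reaction energy in electronic energy between the separate, relaxed molecules of the two sides at ωB97M-V/def2-TZVP//B3LYP-D3(BJ)/def2-SVP in the gas phase came out 11.6 kcal/mol too high.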